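`N#Cc1cccc(-c2cccc(-[c:2]3[n:1][s:9][c:6](=O)[o:3]3)c2)c1`

On the left of this drawing, an aryl group sits on C2 and a carbonyl oxygen sits on C6: `N#Cc1cccc(-c2cccc(-[c:2]3[n:1][s:9][c:6](=O)[o:3]3)c2)c1>>N#Cc1cccc(-c2cccc([C:2]#[N+:1][S-:9])c2)c1.O=[C:6]=[O:3]`. The step drawn here, read from left to right, is a loss of carbon dioxide from a 1,3,4-oxathiazol-2-one to a nitrile sulfide.

The heterocycle of the reactant is a five-membered ring of two carbons, one nitrogen, one sulfur and one oxygen. Going round it, C2 is bonded to N1 and O3, N1 to S9, S9 to C6, and C6 to O3. The aryl group on C2 is a benzene ring that has the heterocycle and a second benzene ring meta to each other. That second ring bears a cyano group, meta to the link between the two rings. The neighbours of C6 are S9, O3 and the unlabelled carbonyl oxygen. None of the labelled ring atoms bears a hydrogen.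

On the right stand two separate molecules. One is carbon dioxide, built from C6, O3 and the carbonyl oxygen, with C6 doubly bonded to each oxygen. The other is the nitrile sulfide, in which the aryl group sits on C2, C2 is triply bonded to N1, and S9 is a terminal atom bonded to N1 alone. It has a formal positive charge on N1 and a formal negative charge on S9.

Two bonds break: C2-O3 and S9-C6. No two atoms that are apart in the reactant are joined in the products. C2-N1 is drawn as a triple bond on the product side, and C6-O3 as a double bond.

All energies are electronic energies in the gas phase; by reaction energy is meant the difference between the separate, relaxed molecules of the two sides; the geometries come from B3LYP-D3(BJ)/def2-SVP and stay the same at both levels. For this step the calculation gives a reaction energy of 10.1 kcal/mol at B3LYP/def2-SVP and of 15.0 kcal/mol at B3LYP-D3(BJ)/def2-SVP: a shift of +4.9 kcal/mol. Among the 261 steps counted for this class, the same change of level shifts the reaction energy by +4.8 kcal/mol in the median, by +4.5 kcal/mol to +5.3 kcal/mol in eight of ten; among those counted, this step lies inside that span. As to a further step of the class, the reaction energy at B3LYP-D3(BJ)/def2-SVP is estimated as the one at B3LYP/def2-SVP plus 4.8 kcal/mol, give or take 0.5 kcal/mol, as far as that span reaches from the median; the margin is on the shift between the two levels alone, not on how accurate either level is. On this step: 10.1 kcal/mol plus 4.8 kcal/mol gives 14.9 kcal/mol; at B3LYP-D3(BJ)/def2-SVP the calculation gives 15.0 kcal/mol; the two values lie 0.1 kcal/mol apart, inside the margin.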